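Which bonds have to be made and broken in `O=[N+]([O-])c1ccc(-c2ccc[c:5](-[c:7]3[n:9][o:4][c:6](=O)[o:3]3)c2)cc1>>O=[C:6]=[O:4].O=[N+]([O-])c1ccc(-c2ccc[c:5]([N:9]=[C:7]=[O:3])c2)cc1`, and what sits at the atoms that carry them? The step drawn here, read from left to right, is a loss of carbon dioxide from a dioxazolone to an isocyanate (the Lossen type).

One bond has to be made, C5-N9, and three have to be broken: C5-C7, N9-O4 and C6-O3. The reactant is built around a five-membered ring whose atoms run C7, N9, O4, C6, O3 and back to C7. Within this ring, C7 is bonded to N9 and O3, and C6 is bonded to O3 and O4. N9 and O4 are bonded to each other. C6 also carries a carbonyl oxygen outside the ring, which has no label. N9, O3 and O4 carry nothing outside the ring.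

C7 bears the ring's one substituent through C5, a carbon of a benzene ring. Meta to C5, that benzene ring carries a second benzene ring, and this second ring has a nitro group para to the bond between the two rings. The nitro group and the bond between the two benzene rings stand outside the list of bonds that change.

The five-membered ring is gone in the products. C6 and O4 leave as carbon dioxide: O4-C6 rises to a double bond, and C6 now bears two oxygens and nothing else. In the second product C5 bears N9, and C7 is bonded to N9 and O3 alone. C7-O3 rises to a double bond, which completes the isocyanate group on the aryl ring.

Gas phase, electronic energies, barriers from the reactant at its lowest located minimum; the geometries come from B3LYP-D3(BJ)/def2-SVP. 42.6 kcal/mol at B3LYP/def2-SVP, 42.3 kcal/mol at B3LYP-D3(BJ)/def2-SVP: this step's barrier moves by -0.3 kcal/mol between the two. For that change the class's median is -0.3 kcal/mol over 132 steps computed alike; eight of ten lie between -0.5 kcal/mol and -0.1 kcal/mol; this step lies inside that span. What to allow for on a next step of this class computed alike: 0.2 kcal/mol around the barrier at B3LYP/def2-SVP with the class's median added, as in eight of ten or more of these steps. On this step itself 42.6 kcal/mol with the median added gives 42.3 kcal/mol, 0.0 kcal/mol from the 42.3 kcal/mol at B3LYP-D3(BJ)/def2-SVP: within that allowance.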